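`C[Si](C)(C)O/[CH:1]=[CH:3]/[CH2:9][O:7][C:8](C(F)(F)F)=[NH:6]`

A: The ring of atoms in which the bonds change has six members at the saddle point, N6, C8, O7, C9, C3 and C1, in `C[Si](C)(C)O/[CH:1]=[CH:3]/[CH2:9][O:7][C:8](C(F)(F)F)=[NH:6]>>C[Si](C)(C)O[C@H:1]([CH:3]=[CH2:9])[NH:6][C:8](C(F)(F)F)=[O:7]`.

B: Read the ring for me. What must change?

A: N6-C1 forms and O7-C9 breaks. C3-C1 drops to a single bond and C9-C3 rises to a double bond. On the other side of the ring, C8-O7 rises to a double bond and N6-C8 drops to a single bond. The trifluoromethyl group stays on C8, and the oxygen with its trimethylsilyl group stays on C1.

B: So what is the step called?

A: As drawn, from left to right, this step is a [3,3]-sigmatropic rearrangement of an allylic imidate to an amide (the Overman type).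

B: Where do the structures come from?

A: The saddle point and the minima on both sides were optimised at B3LYP-D3(BJ)/def2-SVP, and there the six atoms lie roughly as in the chair form of cyclohexane, not as in its boat form. Every other level is a single point on those geometries.

B: Then two questions are open. How high is the barrier at each level, and how far does the number differ from one level to the next?

A: Start with the convention. What follows is electronic energy at B3LYP-D3(BJ)/def2-SVP in the gas phase, with each barrier counted from the reactant at its lowest located minimum, wherever nothing else is named. The calculation gives the step a barrier that comes to 23.4 kcal/mol in electronic energy above the reactant at its lowest located minimum at B3LYP-D3(BJ)/def2-SVP in the gas phase.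

B: And the single points?

A: The first of them yields a barrier that comes to 27.0 kcal/mol in electronic energy above the reactant at its lowest located minimum at PBE0-D3(BJ)/def2-TZVP//B3LYP-D3(BJ)/def2-SVP in the gas phase. The second yields a barrier that comes to 29.7 kcal/mol in electronic energy above the reactant at its lowest located minimum at ωB97X-D/def2-SVP//B3LYP-D3(BJ)/def2-SVP in the gas phase.

B: Now the far end of the path, where the amide stands. What separates it from the imidate at each level?

A: The geometry's own level has a -20.7 kcal/mol reaction energy in electronic energy between the reactant and the product, each at its lowest located minimum at B3LYP-D3(BJ)/def2-SVP in the gas phase. The first single point brings a -18.8 kcal/mol reaction energy in electronic energy between the reactant and the product, each at its lowest located minimum at PBE0-D3(BJ)/def2-TZVP//B3LYP-D3(BJ)/def2-SVP in the gas phase. The second brings a -21.8 kcal/mol reaction energy in electronic energy between the reactant and the product, each at its lowest located minimum at ωB97X-D/def2-SVP//B3LYP-D3(BJ)/def2-SVP in the gas phase.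

B: Back to the saddle point. What is the shift at the first single point, taken from the geometry's own level?

A: Set against B3LYP-D3(BJ)/def2-SVP, PBE0-D3(BJ)/def2-TZVP//B3LYP-D3(BJ)/def2-SVP raises the barrier, counted from the reactant at its lowest located minimum, by 3.6 kcal/mol; both barriers are in electronic energy in the gas phase.

B: And at the second?

A: Set against B3LYP-D3(BJ)/def2-SVP, ωB97X-D/def2-SVP//B3LYP-D3(BJ)/def2-SVP raises the barrier, counted from the reactant at its lowest located minimum, by 6.3 kcal/mol; both barriers are in electronic energy in the gas phase.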